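I begin with what the forecaster could see. It could see the structures and the bonds that change. It could see no barrier and no length. I write the step down: `CCC[NH2+:9][C@@]([O-:7])(c1c(cccc1O)OCc1ccc(F)cc1)OC.[nH:4]1[c:1](cccc1)=[O:3]>>C(CC)[NH:9][C@@](OC)([OH:7])c1c(cccc1O)OCc1ccc(cc1)F.c1c[c:1]([OH:3])[n:4]cc1`. The drawing shows a proton relay by way of 2-pyridone that turns a zwitterionic tetrahedral adduct into the neutral one. Now I read the drawing. N9 carries a positive charge and O7 a negative one, and both sit on the same carbon. H9 sits on N9. H4 sits on N4 of the pyridone. In the products the former H4 sits on O7 and the former H9 sits on O3. Two bonds form, O7-H4 and H9-O3. Two bonds break, N9-H9 and N4-H4. I commit to that list.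

What did the forecaster make of this? The forecaster reasoned that separated charges on atoms bonded to the same carbon would be very unfavourable. It reasoned that neutralising them should release much energy. The forecaster expected O7 to pull hard on H4. H4 should then move further than H9 at the saddle. The forecaster reasoned that growing anion character on the pyridone should raise the basicity of O3. O3 should then pull on H9. The forecaster pictured H9 as partly transferred but closer to N9. N9-H9 should be stretched well beyond its usual length. It guessed a length for the forming H9-O3 bond from the same picture. The forecaster assumed that the heavy atoms would have to move little. It expected zero-point losses in the transferring modes to make the free energy barrier lower than the electronic one. It guessed a single figure for the barrier from that.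

Now I turn to the calculation. The neural network potential OrbMol v2 gave both energies and geometries. The measure is gas-phase free energy (1 atm, 298 K, Grimme's treatment of low modes), from the starting minimum; in that minimum the molecules lie together as one complex. How high is the step? The calculation returns a barrier of 4.1 kcal/mol. The blind guess of 3.0 kcal/mol for the barrier lay 1.1 kcal/mol too low. The barrier counts from a single arrangement and conformer of the partners, and a lower one may exist.

I move on to the bonds and take H4. The optimised structures have N4-H4 measuring 1.05 Å at the path's start and an N4-H4 distance of 1.47 Å in the transition state. For its partner bond I read an O7-H4 distance of 1.08 Å at the saddle point and an O7-H4 distance of 0.99 Å at the product end. The Wiberg bond orders are those of GFN2-xTB. For H4 I note O7-H4 with a bond order of 0.61 at the transition state and N4-H4 with a bond order of 0.24. For H9 I note N9-H9 with a bond order of 0.62 and H9-O3 with a bond order of 0.26. On the pyridone ring I note O3-C1 with a bond order of 1.34.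

Now the lengths around H9. For the bond to nitrogen I find N9-H9 of length 1.04 Å in the path's first minimum and an N9-H9 distance of 1.14 Å at the transition state. The forecast of 1.17 Å for N9-H9 proved 0.03 Å too long. Beside the other breaking bond, N4-H4 at the saddle, 1.47 Å, is longer than N9-H9, 1.14 Å. One bond remains. On the oxygen side I find an H9-O3 length of 1.01 Å in the path's last minimum and an H9-O3 distance of 1.39 Å in the transition structure. The guess of 1.38 Å for H9-O3 proved 0.01 Å too short. The potential imitates ωB97M-V with def2-TZVPD. The energy of the saddle point was lowered by three tenths of a kcal/mol, to match DFT on like steps. Not drawn is a hydrogen bond at all three points, from a hydroxyl hydrogen of the substrate to O7. Not drawn is a hydrogen bond at the start and at the transition state, from a hydrogen on nitrogen of the substrate to a bridging oxygen of the substrate.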